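Bonds to make and break in `CCC(=O)[C:5]1=[CH:4][C:1](=O)[C@@H:8]1OC>>CCC(=O)/[C:5]([CH:4]=[C:1]=O)=[CH:8]/OC`: none to make, C1-C8 to break. As drawn, from left to right, this step is an electrocyclic ring opening of a cyclobutenone to a vinylketene.

Now the groups. The reactant holds a four-membered ring with a ketone in it. C1 is the ketone carbon, C5 carries the propanoyl group, and C8 carries the methoxy group and one hydrogen. Reading the product against the reactant: C1-C4 rises to a double bond, C5-C8 rises to a double bond, and C4-C5 drops to a single bond.

Open questions for later me: how stretched is C1-C8 at the transition state, how far have the neighbouring ring bonds moved by then, does charge shift at either end of the breaking bond, how high is the barrier, and where does the step end?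

Stretch check: the optimised structures have C1-C8 at 1.57 Å at the reactant end of the path and C1-C8 at 2.08 Å at the transition state. Definitions for the next part: by bond order is meant the Wiberg bond order in the IAO basis, by charge the IAO charge, at B3LYP-D3(BJ)/def2-SVP. The breaking bond shows a bond order of 0.43 for C1-C8 at the transition state, and C1-C8 stands at 55% of its change in bond order. And the neighbours? The same structure carries a bond order of 1.33 for C1-C4, a bond order of 1.23 for C5-C8 and a bond order of 1.38 for C4-C5. Where does this place the saddle point between the two ends? The saddle point is central, and the path has a single stage.

Charge at the ends of the breaking bond, one carbon at a time: the calculation has 0.35 e on C1 at the reactant end of the path and 0.36 e on C1 at the transition state. The other end carries 0.05 e on C8 at the reactant end of the path and 0.03 e on C8 at the transition state.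

Now energies. Convention for my notes: what follows is free energy (harmonic, 1 atm) at ωB97M-V/def2-TZVP on geometries from B3LYP-D3(BJ)/def2-SVP in the gas phase, with each barrier counted from the minimum at the reactant end of the path, wherever nothing else is named. How high is the climb? The ring opening costs a barrier of 32.6 kcal/mol at ωB97M-V/def2-TZVP//B3LYP-D3(BJ)/def2-SVP in the gas phase, in free energy (harmonic, 1 atm), above the minimum at the reactant end of the path. And where does the step end? The two ends of the path are separated by a -11.3 kcal/mol reaction energy at ωB97M-V/def2-TZVP//B3LYP-D3(BJ)/def2-SVP in the gas phase, in free energy (harmonic, 1 atm), between the minima at the two ends of the path.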